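Look at what sits on the reacting atoms in this step: `O=C/[CH:1]=[CH:9]/C(F)(F)F.C[C:2](=[O:7])[O:10][OH:6]>>O=C[C@@H:1]1[C@@H:9](C(F)(F)F)[O:6]1.C[C:2]([OH:7])=[O:10]`. C1 bears an aldehyde group and one hydrogen, C9 bears a trifluoromethyl group and one hydrogen, and a double bond joins C1 to C9; on the other molecule, O6 holds H6 and is bonded to O10.

The step drawn here, read from left to right, is an epoxidation of an alkene by a peracid (the Prilezhaev reaction).

What are the molecules on the left? You have a four-carbon aldehyde, with its double bond between the two middle carbons, and peracetic acid, whose carbonyl carbon C2 carries a methyl group, the carbonyl oxygen O7 and O10. What stands on the right? You find an epoxide and acetic acid. The ring of the epoxide has three members: C1, C9 and O6. Which bonds are new? C1-O6 and C9-O6 close that ring, and H6-O7 forms. Which bonds are gone? O6-O10 and O6-H6 break. What becomes of the double bonds? C1-C9 drops to a single bond. On the acid side, C2-O7 drops to a single bond, and O10-C2 rises to a double bond.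

One set of geometries, optimised at B3LYP-D3(BJ)/def2-SVP, serves both levels; the comparison is of electronic energies in the gas phase; a reaction energy is the difference between the separate, relaxed molecules of the two sides. From M06-2X/def2-TZVP to ωB97M-V/def2-TZVP this step's reaction energy goes from -50.3 kcal/mol to -46.9 kcal/mol: the reaction energy shifts by +3.4 kcal/mol. Within the class, over 503 counted steps, the median shift is +3.1 kcal/mol, with eight of ten between +2.5 kcal/mol and +3.8 kcal/mol; among those counted, this step lies inside that span. Given a further step of the class, add 3.1 kcal/mol to its reaction energy at M06-2X/def2-TZVP to estimate the one at ωB97M-V/def2-TZVP, usually to within 0.7 kcal/mol, that span's farthest reach from its median; that margin is on the change of level alone. This step by the rule: -50.3 kcal/mol plus 3.1 kcal/mol comes to -47.2 kcal/mol; at ωB97M-V/def2-TZVP the calculation gives -46.9 kcal/mol, 0.3 kcal/mol away, inside the margin.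

How often such an estimate holds was counted on some computed cases of the class; for further cases it may hold less often.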